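You asked: when nitrous oxide adds across this alkyne, which end of the triple bond takes the nitrogen, and how high is the barrier each way?

Let us begin with the drawing: `[N-:6]=[N+:7]=[O:2].COC(=O)C[C:9]#[C:4]C>>COC(=O)C[c:9]1[n:6][n:7][o:2][c:4]1C`. In the alkyne `COC(=O)C[C:9]#[C:4]C`, C4 carries a methyl group. C9 carries a methylene group, and that methylene leads on to the ester group. So the two ends of the triple bond differ only in what hangs on them. The dipole `[N-:6]=[N+:7]=[O:2]` is a chain of three atoms, with N7 in the middle and N6 and O2 at its ends, and those two ends are the atoms that can bond to the alkyne.

That gives a fork. On path 1, two bonds form, O2-C4 and N6-C9, and the product is `COC(=O)C[c:9]1[n:6][n:7][o:2][c:4]1C`. On path 2, two bonds form as well, O2-C9 and N6-C4, and the product is `COC(=O)C[c:9]1[o:2][n:7][n:6][c:4]1C`. Each product is a five-membered ring in which N7 stands between N6 and O2, and C4 stays joined to C9. The methyl group sits beside the oxygen in the first ring and beside the nitrogen in the second.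

The forecaster reasoned that the ester group would pull on C9 through the methylene. It reasoned that this pull would leave C4 as the more electrophilic alkyne carbon. The forecaster took the terminal nitrogen for the nucleophilic end and the oxygen for the electrophilic one, which is probably the wrong way round for nitrous oxide, and so argued that the nitrogen should bond to C4 and that the oxygen should take C9. It thought that the larger ester arm would sit better beside the smaller oxygen. The forecaster expected that path 2 would have the lower barrier.

Unless something else is named, barriers are counted from the separated molecules and given in electronic energy, in the gas phase, at ωB97M-V/def2-TZVP//B3LYP-D3(BJ)/def2-SVP. On the two barriers: the blind forecast that path 2 would have the lower barrier does not hold: the barrier in electronic energy above the separated molecules at ωB97M-V/def2-TZVP//B3LYP-D3(BJ)/def2-SVP in the gas phase on path 1, 28.2 kcal/mol, and that on path 2, 28.8 kcal/mol, are about the same. Set side by side, the barrier in electronic energy above the separated molecules at ωB97M-V/def2-TZVP//B3LYP-D3(BJ)/def2-SVP in the gas phase of path 2 and that of path 1 lie 0.6 kcal/mol apart, which counts as about the same. Path 1 and path 2 lie too close to name a winner.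

Now let us walk each path to its transition state. On both paths the reacting atoms form a ring of five atoms there: N6, N7, O2, C4 and C9. How far along is that ring? A word on the measures comes in here: the bond orders are of Wiberg's kind, in the IAO basis and the charges are IAO charges, at B3LYP-D3(BJ)/def2-SVP. The transition state is early in both paths. The two paths are about the same in the mean share of their change in bond order that the two forming bonds have made, the charge on O2, the charge on N6 and the synchronicity, all at the transition state.

What remains to look at is the pair of alkyne carbons. On path 1, where C4 meets the oxygen and C9 meets the nitrogen, the calculation has 0.03 e on C4 at the transition state of path 1 and -0.06 e on C9. On path 2 the partners swap, with C9 meeting the oxygen and C4 meeting the nitrogen, and the optimised structure has -0.01 e on C9 at the transition state of path 2 and -0.02 e on C4.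

Both paths then run on to their ring products. For those two rings, the reaction energy in electronic energy between the separate, relaxed molecules of the two sides at ωB97M-V/def2-TZVP//B3LYP-D3(BJ)/def2-SVP in the gas phase on path 2, -45.7 kcal/mol, is higher than that on path 1, -47.9 kcal/mol. A second pair of barriers stands beside the first: the barrier in electronic energy above the separated molecules at B3LYP-D3(BJ)/def2-SVP in the gas phase on path 1, 22.7 kcal/mol, and that on path 2, 23.2 kcal/mol, are about the same.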